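Note to self: read the drawing before touching any energy. The step as drawn: `C[B:7](C)[C@H:2]1[CH:8]=[CH:9][CH:6]=[C:4]1c1ccc(F)cc1>>C[B:7](C)[C@@H:8]1[CH:2]=[C:4](c2ccc(F)cc2)[CH:6]=[CH:9]1`. The ring has five carbons. The dimethylboryl group sits on C2, which also carries one hydrogen, and this is the one saturated ring carbon on the left. C2 has two ring neighbours: C8, a plain CH, and C4, which bears the para-fluorophenyl group. On the right, boron sits on C8 and the aryl group is still on C4.

So B7-C2 breaks and B7-C8 forms. C2-C4 rises to a double bond and C9-C6 rises to a double bond, while C8-C9 drops to a single bond and C6-C4 drops to a single bond.

As drawn, from left to right, this step is a [1,5]-sigmatropic shift of a boryl group around a cyclopentadiene ring.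

The forecaster reasoned that the empty orbital on boron should let the group bridge C2 and C8 on its way across. It reasoned that the ring would then behave like a partly anionic pentadienyl fragment. It judged that this shift should come more easily than a hydrogen or alkyl shift. It assumed that the two methyl groups would stay out of the way of the bridge.

Where the step leads was a separate question. The forecaster reasoned that the aryl group on C4 would stay conjugated on both sides. Conjugation at the diene terminus should favour the reactant slightly. The forecaster thought that moving boron away from the aryl ring should favour the product slightly. It concluded that the two effects should nearly cancel and leave the step slightly downhill.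

Now the energies. The level is ωB97M-V/def2-TZVP//B3LYP-D3(BJ)/def2-SVP in the gas phase and the energies are given in electronic energy, unless something else is named; a barrier is counted from the reactant at its lowest located minimum. The saddle point of this boryl shift stands at a barrier of 3.6 kcal/mol in electronic energy above the reactant at its lowest located minimum at ωB97M-V/def2-TZVP//B3LYP-D3(BJ)/def2-SVP in the gas phase. The blind forecast of 14.0 kcal/mol for the barrier in electronic energy above the reactant at its lowest located minimum at ωB97M-V/def2-TZVP//B3LYP-D3(BJ)/def2-SVP in the gas phase lies 10.4 kcal/mol over the calculated value.

Next question: where does the count start? The end of the path offers a zero of its own, and from there the calculation gives a barrier of 3.6 kcal/mol in electronic energy above the minimum at the reactant end of the path at ωB97M-V/def2-TZVP//B3LYP-D3(BJ)/def2-SVP in the gas phase.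

Then the same geometries at other levels. The barrier in electronic energy above the reactant at its lowest located minimum in the gas phase, always with the saddle point and the minima on both sides as optimised at B3LYP-D3(BJ)/def2-SVP, comes to 4.6 kcal/mol at B3LYP-D3(BJ)/def2-SVP, 3.2 kcal/mol at M06-2X/6-311+G(d,p), 2.3 kcal/mol at M06-2X/6-31G(d) and 3.6 kcal/mol at ωB97M-V/def2-TZVP. Taking the geometry's own level as reference, in electronic energy in the gas phase, the change from B3LYP-D3(BJ)/def2-SVP to M06-2X/6-311+G(d,p)//B3LYP-D3(BJ)/def2-SVP lowers the barrier, counted from the reactant at its lowest located minimum, by 1.4 kcal/mol. The second functional's other basis set goes the same way: in electronic energy in the gas phase, the change from B3LYP-D3(BJ)/def2-SVP to M06-2X/6-31G(d)//B3LYP-D3(BJ)/def2-SVP lowers the barrier, counted from the reactant at its lowest located minimum, by 2.3 kcal/mol.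

Last, the far side of the saddle point. The step ends with a reaction energy of 1.4 kcal/mol in electronic energy between the minima at the two ends of the path at ωB97M-V/def2-TZVP//B3LYP-D3(BJ)/def2-SVP in the gas phase. The geometry's own level gives a reaction energy of 2.3 kcal/mol in electronic energy between the minima at the two ends of the path at B3LYP-D3(BJ)/def2-SVP in the gas phase. The other count comes to a reaction energy of 1.4 kcal/mol in electronic energy between the separate, relaxed molecules of the two sides at ωB97M-V/def2-TZVP//B3LYP-D3(BJ)/def2-SVP in the gas phase. The blind forecast of -1.5 kcal/mol for the reaction energy in electronic energy between the separate, relaxed molecules of the two sides at ωB97M-V/def2-TZVP//B3LYP-D3(BJ)/def2-SVP in the gas phase lies 2.9 kcal/mol under the calculated value.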